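Start at the reactant end of the path, and trust nothing that cannot be read off the drawing: `COC(=O)CC[C:2]#[CH:8].C1CO[BH:9]O1>>COC(=O)CC[C:2](=[CH2:8])[B:9]1OCCO1`. The left side holds two molecules. One is a chain with an ester group at one end and a carbon-carbon triple bond at the other. The other is a five-membered ring of two carbons, two oxygens and a boron, and that boron, B9, carries a hydrogen, H9. As drawn, from left to right, this step is a hydroboration of an alkyne by a free monomeric borane, boron and hydrogen adding to one side over four centres.

Hold that against the labels. C8 is the terminal carbon of the triple bond and bears one hydrogen; C2 is the inner carbon, joined to the chain. On the right, B9 stands on C2, and C8 bears two hydrogens, one of them the former H9. The ester end plays no drawn part: none of its atoms carries a label. The boron ring is drawn intact on both sides. So C2-B9 forms, C8-H9 forms and B9-H9 breaks: two bonds form and one breaks, all in the same step. C2-C8 is drawn triple on the left and double on the right. Two things stay open: where the transition state lies, and how high it stands.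

The terms need pinning down: what follows is electronic energy at B3LYP-D3(BJ)/def2-SVP in the gas phase, with each barrier counted from the complex of the two partners, wherever nothing else is named. Charges are IAO charges and bond orders are Wiberg bond orders in the IAO basis.

Take H9 and its neighbours at the start of the stretch. Where do B9, C2 and C8 stand? 2% of the way along the stretch of the path in which the bonds change, the electronic energy at B3LYP-D3(BJ)/def2-SVP in the gas phase lies 18.8 kcal/mol above the complex of the two partners; C2-B9 measures 2.42 Å (bond order 0.12), C8-H9 measures 2.30 Å (0.00), B9-H9 measures 1.20 Å (0.92).

Where does the transition state lie? The transition state comes at 54% of the stretch of the path in which the bonds change. How high does it stand? The climb comes out as a barrier of 37.3 kcal/mol in electronic energy above the complex of the two partners at B3LYP-D3(BJ)/def2-SVP in the gas phase. Beside it stands a barrier of 38.0 kcal/mol in electronic energy above the complex of the two partners at ωB97M-V/def2-TZVP//B3LYP-D3(BJ)/def2-SVP in the gas phase.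

And how far have the bonds come at that saddle point? Judged by how far the bond changes have come at the transition state, 36% on average (under 40% early, over 60% late), the transition state is early; the per cent of the stretch says where it lies on the way, which is another measure. Put C2-B9 beside C8-H9 there: at the transition state, C8-H9 is less advanced than C2-B9. The path runs in one stage.

Push on to the close of the stretch: what remains of B9-H9, and what do C2-B9 and C8-H9 measure? 99% of the way along the stretch of the path in which the bonds change, the electronic energy at B3LYP-D3(BJ)/def2-SVP in the gas phase lies 5.3 kcal/mol below the complex of the two partners; C2-B9 measures 1.51 Å (bond order 0.91), C8-H9 measures 1.11 Å (0.89), B9-H9 measures 1.97 Å (0.05). Note that at 99% of that stretch the path is not yet at its end: the energy there lies 37.3 kcal/mol above the minimum at the product end of the path. The path as a whole carries a reaction energy of -42.6 kcal/mol in electronic energy between the minima at the two ends of the path at B3LYP-D3(BJ)/def2-SVP in the gas phase.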